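`C1C[C:6](=[O+:4][O-:9])C1.C1CC(C[SH:8])C1`

Which of C6-S8, O9-H8 and S8-H8 has to be made and which has to be broken in `C1C[C:6](=[O+:4][O-:9])C1.C1CC(C[SH:8])C1>>C1CC(C[S:8][C:6]2([O:4][OH:9])CCC2)C1`? As drawn, from left to right, this step is an addition of the S-H bond of a single thiol molecule across a carbonyl oxide, computed in the gas phase.

The product side answers that. C6-S8 and O9-H8 are new bonds there, and S8-H8 is gone: H8 passes from S8 to O9. C6-O4 drops to a single bond.

What are the two molecules on the left? The carbonyl oxide `[O-:9][O+:4]=[C:6]1CCC1` is a four-membered carbon ring in which the ring atom C6 carries a double bond to O4. O4 bears a formal positive charge and is joined to O9, which bears a formal negative charge. The thiol `[SH:8]CC1CCC1` has S8 bonded to H8 and to a methylene carbon, and that methylene carbon stands on a four-membered carbon ring of its own.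

What stands on the right, as one molecule? In `[OH:9][O:4][C:6]1([S:8]CC2CCC2)CCC1` both formal charges are gone. C6 carries S8 and O4 beside its two ring neighbours. O9 ends a hydroperoxide group bound to C6 through O4, and S8 links C6 to the methylene carbon.

The geometries come from B3LYP-D3(BJ)/def2-SVP and stay the same at both levels; the energies are electronic, in the gas phase; by reaction energy is meant the difference between the separate, relaxed molecules of the two sides. For this step the calculation gives a reaction energy of -41.1 kcal/mol at B3LYP/def2-SVP and of -48.8 kcal/mol at B3LYP-D3(BJ)/def2-SVP: the reaction energy shifts by -7.7 kcal/mol. Among the 92 steps counted for this class, the shift has its median at -8.5 kcal/mol; -9.9 kcal/mol to -7.4 kcal/mol holds eight of ten; not among those counted, this step lies inside that span. For a further step in this class, take 8.5 kcal/mol off the value at B3LYP/def2-SVP, and the result estimates that step's reaction energy at B3LYP-D3(BJ)/def2-SVP, give or take 1.4 kcal/mol, as far as that span reaches from the median; that margin is on the change of level alone. For this step the rule yields -41.1 kcal/mol less 8.5 kcal/mol, that is -49.6 kcal/mol, where B3LYP-D3(BJ)/def2-SVP gives -48.8 kcal/mol; the two values lie 0.8 kcal/mol apart, inside the margin; if the 8.5 kcal/mol is left out, the gap comes to 7.7 kcal/mol.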